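`C#C[C@H]1[NH:3][C@H:9]1C#N`

A cyano group on C9 and an ethynyl group on the neighbouring ring carbon mark the reactant of this step: `C#C[C@H]1[NH:3][C@H:9]1C#N>>C#C[C@H]1[NH2+:3][C-:9]1C#N`. The bonds that change in this step: a hydrogen-nitrogen bond forms and a carbon-hydrogen bond breaks; the members of its class, steps that start from one molecule, drawn from two public data sets and recomputed here, share this pattern. In the steps of one class the same bonds change and the same ones share an atom; the members have at most 9 non-hydrogen atoms.

What is the reactant? It is an aziridine, a three-membered ring of one nitrogen and two carbons, and it carries no formal charge as drawn.

What does each ring atom bear? N3 is bonded to both ring carbons and bears one hydrogen of its own. C9 bears H9 and the cyano group. The remaining ring carbon bears the ethynyl group and one hydrogen. Both ring carbons are drawn as stereocentres.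

Which bonds change? C9-H9 breaks and N3-H9 forms, in the same step. N3 and C9 are bonded to each other, so H9 passes between neighbouring atoms of the ring.

What is new in the product? N3 now bears two hydrogens, the former H9 among them, and a formal positive charge. C9 has a formal negative charge, and the cyano group is its one substituent outside the ring. The two formal charges cancel over the molecule as a whole.

The geometries come from B3LYP-D3(BJ)/def2-SVP; the barriers, electronic energies in the gas phase, count from the minimum at the reactant end of the path. -0.2 kcal/mol: by so much this step's barrier moves from B3LYP/def2-SVP, 63.6 kcal/mol, to B3LYP-D3(BJ)/def2-SVP, 63.4 kcal/mol. In its class, 223 steps computed alike, the same change comes to -0.2 kcal/mol in the median and to between -0.6 kcal/mol and +0.2 kcal/mol in eight of ten: this step lies inside that span. A small median move, -0.2 kcal/mol: the allowance is what to mind; the barrier at B3LYP-D3(BJ)/def2-SVP of a next step computed alike is estimated by its barrier at B3LYP/def2-SVP with the class's median added, give or take 0.4 kcal/mol: of the steps counted, eight of ten or more bear that out. On this step itself the barrier at B3LYP/def2-SVP lies 0.2 kcal/mol from the one at B3LYP-D3(BJ)/def2-SVP; the median added brings it to 63.4 kcal/mol, 0.0 kcal/mol away: within the allowance. The 223 steps counted include this step.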